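In `C/[CH:1]=[CH:8]/[CH:6]=[CH:2]/Cl.C1CC([CH:5]=[O:4])C1>>C[C@H:1]1[CH:8]=[CH:6][C@@H:2](Cl)[C@H:5](C2CCC2)[O:4]1`, C1 of the diene carries a methyl group and C2 carries a chlorine atom, while C8 and C6 lie between them and bear only hydrogen. The aldehyde offers C5, bonded to the cyclobutyl ring, and O4. C2-C5 and C1-O4 form, so a ring of six atoms closes. In the drawn product C6-C8 rises to a double bond, and C2-C6, C8-C1 and C5-O4 each drop to a single bond. The step drawn here, read from left to right, is a hetero-Diels-Alder reaction of a diene with a heterodienophile. The transition state is exo, with the reacting atoms in a ring of six.

From these structures the forecaster reasoned that an unactivated aliphatic aldehyde would be a poor two-atom partner. The forecaster expected a weak interaction with the diene because no electron-withdrawing group would lower the empty orbital of the carbonyl. The methyl group on C1 should raise the filled orbital of the diene, and the chlorine on C2 should partly offset that by inductive withdrawal. The forecaster concluded that the barrier would stand above that of an all-carbon case with an activated alkene. For the reaction energy the forecaster reasoned that replacing one carbon-carbon pi bond and one carbon-oxygen pi bond by two sigma bonds would be favourable. It reasoned that the strong carbon-oxygen pi bond would keep the gain below the all-carbon case.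

Energies now enter the argument, and energies are given in electronic energy at ωB97M-V/def2-TZVP//B3LYP-D3(BJ)/def2-SVP in the gas phase and a barrier is counted from the separated molecules, unless something else is named. The calculation places the saddle point at a barrier that comes to 22.9 kcal/mol in electronic energy above the separated molecules at ωB97M-V/def2-TZVP//B3LYP-D3(BJ)/def2-SVP in the gas phase. On the height of this climb, the blind forecast of 27.0 kcal/mol for the barrier in electronic energy above the separated molecules at ωB97M-V/def2-TZVP//B3LYP-D3(BJ)/def2-SVP in the gas phase turned out 4.1 kcal/mol too high.

The separated molecules are one zero for this count. The two partners also form a complex at the reactant end of the path, and that minimum is a second zero. Measured from it, the same saddle point has a barrier that comes to 25.7 kcal/mol in electronic energy above the complex of the two partners at ωB97M-V/def2-TZVP//B3LYP-D3(BJ)/def2-SVP in the gas phase. Both zeros can also be compared at the level used for the geometries. Counted from the complex of the two partners the barrier in electronic energy at B3LYP-D3(BJ)/def2-SVP in the gas phase is 4.9 kcal/mol higher than counted from the separated molecules. The depth of the complex is no sharp number here: in a double-zeta basis close partners borrow each other's basis functions, and that lowers both the complex and the transition state by a few kcal/mol against the separated molecules.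

The next variable is the method applied to the fixed geometries. With the saddle point and the minima on both sides kept as optimised at B3LYP-D3(BJ)/def2-SVP, the barrier in electronic energy above the separated molecules in the gas phase comes to 17.6 kcal/mol at B3LYP-D3(BJ)/def2-SVP, 22.1 kcal/mol at B3LYP-D3(BJ)/def2-TZVP, 20.0 kcal/mol at M06-2X/6-31G(d), 21.5 kcal/mol at ωB97X-D/def2-SVP and 22.9 kcal/mol at ωB97M-V/def2-TZVP. Keeping the functional and changing the basis set is one comparison: set against B3LYP-D3(BJ)/def2-SVP, B3LYP-D3(BJ)/def2-TZVP//B3LYP-D3(BJ)/def2-SVP raises the barrier, counted from the separated molecules, by 4.5 kcal/mol; both barriers are in electronic energy in the gas phase. A change of functional on the same basis set is another: set against B3LYP-D3(BJ)/def2-SVP, ωB97X-D/def2-SVP//B3LYP-D3(BJ)/def2-SVP raises the barrier, counted from the separated molecules, by 3.9 kcal/mol; both barriers are in electronic energy in the gas phase. A change of both gives the remaining case: set against B3LYP-D3(BJ)/def2-SVP, M06-2X/6-31G(d)//B3LYP-D3(BJ)/def2-SVP raises the barrier, counted from the separated molecules, by 2.4 kcal/mol; both barriers are in electronic energy in the gas phase.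

The step leads to the dihydropyran ring of `C[C@H]1C=C[C@@H](Cl)[C@H](C2CCC2)O1`. The path has a reaction energy of -26.2 kcal/mol in electronic energy between the minima at the two ends of the path at ωB97M-V/def2-TZVP//B3LYP-D3(BJ)/def2-SVP in the gas phase. The geometry's own level has a reaction energy of -22.8 kcal/mol in electronic energy between the minima at the two ends of the path at B3LYP-D3(BJ)/def2-SVP in the gas phase. The step has a reaction energy of -28.9 kcal/mol in electronic energy between the separate, relaxed molecules of the two sides at ωB97M-V/def2-TZVP//B3LYP-D3(BJ)/def2-SVP in the gas phase. The blind forecast of -13.0 kcal/mol for the reaction energy in electronic energy between the separate, relaxed molecules of the two sides at ωB97M-V/def2-TZVP//B3LYP-D3(BJ)/def2-SVP in the gas phase turned out 15.9 kcal/mol too high.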